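Start at the reactant end of the path, with both molecules exactly as drawn and every bond still in its place. The step on the page is `COc1ccc([N-:4][N+:1]#[C:8]C)cc1.FC(F)(F)[C:5]#[N:6]>>COc1ccc(-[n:4]2[n:1][c:8](C)[n:6][c:5]2C(F)(F)F)cc1`.

Take the left-hand partner, `C[C:8]#[N+:1][N-:4]c1ccc(OC)cc1`, and look at its row of three atoms: N4, N1 and C8. N4 carries the aryl ring, with its methoxy group para to N4, and a formal negative charge. N1 carries a formal positive charge and is joined to C8 by a triple bond. C8 carries a methyl group. The right-hand partner, `[N:6]#[C:5]C(F)(F)F`, has a trifluoromethyl group on C5, and C5 is joined to N6 by a triple bond. As drawn, from left to right, this step is a 1,3-dipolar cycloaddition of a nitrile imine to a cyano group.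

Now read the product side of the drawing. The product holds a five-membered ring. Going round it from N4, the atoms are N1, C8, N6 and C5, and C5 closes back on N4. Each group stays on its atom: the aryl ring on N4, the methyl group on C8, the trifluoromethyl group on C5. Two bonds form, C8-N6 and N4-C5. C8-N1 and N6-C5 are the two triple bonds of the reactant side, and both stand in the ring on the product side.

When I plan a reaction I want three things from a calculation like this one: a height, a place on the path, and the state of the new bonds at that place. Here the level is B3LYP-D3(BJ)/def2-SVP in the gas phase, energies are told in electronic energy and a barrier is measured from the complex of the two partners, save where something else is named. Bond orders are Wiberg bond orders in the IAO basis and charges are IAO charges.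

Look at the pairs C8 and N6, N4 and C5, the atoms that the drawing joins. 24% into the stretch of the path in which the bonds change, the electronic energy at B3LYP-D3(BJ)/def2-SVP in the gas phase stands at 5.5 kcal/mol above the complex of the two partners; C8-N6 is 2.32 Å long (bond order 0.16), N4-C5 is 2.26 Å long (0.20).

Where does the transition state lie? The transition state is reached at 29% of the stretch of the path in which the bonds change. How high does it stand? The calculation finds a barrier of 5.6 kcal/mol above the complex of the two partners, in electronic energy at B3LYP-D3(BJ)/def2-SVP in the gas phase. Next to that stands a barrier of 6.6 kcal/mol above the complex of the two partners, in electronic energy at ωB97M-V/def2-TZVP//B3LYP-D3(BJ)/def2-SVP in the gas phase.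

How far have the forming bonds come at that point? At the transition state the two forming bonds stand, on average, at 16% of their change in bond order; under 40% counts as early and over 60% as late, so it is early; the per cent of the stretch measures something else, the place on the way. Along the path the bonds change in one stage.

On the other side of the transition state, C8-N6 and N4-C5 are the bonds to read again. 49% into the stretch of the path in which the bonds change, the electronic energy at B3LYP-D3(BJ)/def2-SVP in the gas phase stands at 1.2 kcal/mol above the complex of the two partners; C8-N6 is 1.99 Å long (bond order 0.48), N4-C5 is 2.02 Å long (0.45).

At 49% of that stretch the path is not yet at its end: the energy there lies 80.5 kcal/mol above the minimum at the product end of the path. The calculation gives a reaction energy of -79.3 kcal/mol between the minima at the two ends of the path, in electronic energy at B3LYP-D3(BJ)/def2-SVP in the gas phase.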